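A: The bonds to make and break stand in `C[C:2](C)=[CH:9][CH2:5][O:1][S@@:7](=O)c1ccccc1Cl>>C[C:2](C)([CH:9]=[CH2:5])[S:7](=O)(c1ccccc1Cl)=[O:1]`: C2-S7 forms and C5-O1 breaks.

B: What sits on those atoms?

A: C2 carries two methyl groups, and C5 is a methylene end. S7 carries O1, a second oxygen and an aryl ring with a chlorine beside the point of attachment. C9, with its one hydrogen, joins C2 to C5.

B: Does the carbon chain have to move its double bond as well?

A: Yes. C2-C9 drops to a single bond, C9-C5 rises to a double bond, and O1-S7 rises to a double bond, with O1 staying on S7. As drawn, from left to right, this step is a [2,3] rearrangement of an allyl sulfinate to an allyl sulfone.

B: Which atoms make up the reacting ring, and is there any intermediate on the way?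

A: At the transition state C2, C9, C5, O1 and S7 form a ring of five atoms. The path runs in one stage.

B: How long are the two bonds at that point?

A: The optimised structure has 2.63 Å for C2-S7 and 2.18 Å for C5-O1 at the transition state. The two ends of the path offer C5-O1 measuring 1.44 Å at the reactant end of the path and C2-S7 measuring 1.89 Å at the product end of the path. For the next question, by bond order is meant the Wiberg bond order in the IAO basis, by charge the IAO charge, at B3LYP-D3(BJ)/def2-SVP.

B: How far has each bond come, and which one moves ahead?

A: The saddle point has a bond order of 0.17 for C2-S7 at the transition state and a bond order of 0.29 for C5-O1. C2-S7 has covered 24% of the way to its product bond order, and C5-O1 has covered 69% of the way to its product bond order. Along the path C2-S7 lags behind C5-O1.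

B: Where does that put the transition state between reactant and product?

A: On average the two forming and breaking bonds stand at 47% of their change in bond order at the transition state, and the transition state is central. The calculation also has a synchronicity of 0.51 at the transition state.

B: Does O1 take up charge as C5-O1 breaks, and what happens at S7?

A: O1 carries a charge of -0.56 e on O1 at the reactant end of the path, and the saddle point gives a charge of -0.77 e on O1 at the transition state. S7 carries a charge of 1.24 e on S7 at the reactant end of the path, and the saddle point gives a charge of 1.40 e on S7 at the transition state.

B: How high is the climb?

A: Here the level is ωB97M-V/def2-TZVP//B3LYP-D3(BJ)/def2-SVP in the gas phase, energies are told in free energy (low modes after Grimme, 1 M) and a barrier is measured from the reactant at its lowest located minimum, save where something else is named. In the calculation the climb comes to a barrier of 32.2 kcal/mol in free energy (low modes after Grimme, 1 M) above the reactant at its lowest located minimum at ωB97M-V/def2-TZVP//B3LYP-D3(BJ)/def2-SVP in the gas phase.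

B: What does a continuum medium do to that barrier?

A: Going from the gas phase to a conductor-like polarizable continuum model of acetonitrile at B3LYP-D3(BJ)/def2-SVP, in electronic energy, lowers the barrier, counted from the reactant at its lowest located minimum, by 3.6 kcal/mol. Within the other model, going from the gas phase to the SMD (solvation model based on density) continuum model of acetonitrile at B3LYP-D3(BJ)/def2-SVP, in electronic energy, lowers the barrier, counted from the reactant at its lowest located minimum, by 2.4 kcal/mol.

B: And where does the step end?

A: The step closes with a reaction energy of -5.0 kcal/mol in free energy (low modes after Grimme, 1 M) between the reactant and the product, each at its lowest located minimum at ωB97M-V/def2-TZVP//B3LYP-D3(BJ)/def2-SVP in the gas phase.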